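Start with what sits on the reacting atoms in `COc1cccc(/[CH:4]=[CH:6]\[O:2][CH2:9][CH:8]=[CH2:1])c1>>COc1cccc([C@@H:4]([CH2:1][CH:8]=[CH2:9])[CH:6]=[O:2])c1`. C4 carries the aryl ring, with its methoxy group in the meta position, and C4 is joined by a double bond to C6. C6 carries O2, and O2 carries the allyl chain, which runs through C9 and C8 to the methylene end C1. You can read the changes straight off the drawing: C4-C1 forms and O2-C9 breaks. C6-O2 rises to a double bond, and C4-C6 drops to a single bond. C9-C8 rises to a double bond, and C8-C1 drops to a single bond.

As drawn, from left to right, this step is a Claisen-type [3,3]-sigmatropic rearrangement of an allyl vinyl or allyl aryl ether, sulfide or amine.

What should you expect from these structures alone? The forecaster reasoned that O2 would push electron density into the breaking bond. It reasoned that the emerging carbonyl would ease that cleavage, so O2-C9 should change before C4-C1. The forecaster thought that both changes would belong to a single concerted event, with one transition state and one continuous stage. The transition state should lie near the middle of the path, and the strong carbonyl should keep it from being late. The aryl group on C4 should ease bond reorganization there, which should put the barrier somewhat below that of the parent system.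

Now walk along the path with me. Here the level is B3LYP-D3(BJ)/def2-SVP in the gas phase, energies are told in electronic energy and a barrier is measured from the minimum at the reactant end of the path, save where something else is named. Bond orders are Wiberg bond orders in the IAO basis.

Keep your eye on C4-C1 and O2-C9. 25% of the way along the stretch of the path in which the bonds change, the electronic energy at B3LYP-D3(BJ)/def2-SVP in the gas phase lies 22.7 kcal/mol above the minimum at the reactant end of the path; C4-C1 measures 2.60 Å (bond order 0.13), O2-C9 measures 1.82 Å (0.58).

Where does the transition state lie? The transition state lies at 39% of the stretch of the path in which the bonds change. In the calculation the reacting atoms form a ring of six atoms there, in a chair.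

How far have the two bonds moved at that saddle point? The blind forecast that the transition state would be central holds: at the transition state the two forming and breaking bonds stand, on average, at 43% of their change in bond order; under 40% counts as early and over 60% as late, so it is central; the per cent of the stretch measures something else, the place on the way.

How high is the saddle point? The calculation gives a barrier of 31.0 kcal/mol above the minimum at the reactant end of the path, in electronic energy at ωB97M-V/def2-TZVP//B3LYP-D3(BJ)/def2-SVP in the gas phase. Beside it stands a barrier of 24.9 kcal/mol above the minimum at the reactant end of the path, in electronic energy at B3LYP-D3(BJ)/def2-SVP in the gas phase. The blind forecast of 27.0 kcal/mol for the barrier in electronic energy above the minimum at the reactant end of the path at B3LYP-D3(BJ)/def2-SVP in the gas phase was 2.1 kcal/mol too high.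

Do C4-C1 and O2-C9 change together or one after the other? The blind forecast that O2-C9 would change before C4-C1 along the path holds: along the path O2-C9 changes before C4-C1. In numbers, O2-C9 is half changed at 32% of the stretch of the path in which the bonds change, while C4-C1 is half changed at 60% of that stretch. Taking the path as a whole, the blind forecast that the path would run in one stage holds: along the path the bonds change in one stage.

Now look once again at C4-C1 and O2-C9, further down the path. 96% of the way along the stretch of the path in which the bonds change, the electronic energy at B3LYP-D3(BJ)/def2-SVP in the gas phase lies 0.7 kcal/mol below the minimum at the reactant end of the path; C4-C1 measures 1.69 Å (bond order 0.86), O2-C9 measures 2.52 Å (0.03). The point at 96% of that stretch is not the path's end: its energy stands 11.2 kcal/mol above the minimum at the product end of the path. The whole step has a -11.9 kcal/mol reaction energy between the minima at the two ends of the path, in electronic energy at B3LYP-D3(BJ)/def2-SVP in the gas phase.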